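Notes to self, reading the drawing first. The step is `C[C:6]1(C)[CH:1]=[CH:9][C:5](c2ccoc2)=[CH:3][S:4]1>>C[C:6](C)=[CH:1]/[CH:9]=[C:5](/c1ccoc1)[CH:3]=[S:4]`. C6 carries two methyl groups and is bonded to S4 and C1. C5 carries the furyl group. C1, C9 and C3 each carry one hydrogen. The ring has six atoms, one of them sulfur, and C1-C9 and C5-C3 are its two double bonds.

As drawn, from left to right, this step is a six-electron ring opening of a 2H-thiopyran, in which the bond from sulfur to the saturated ring carbon breaks, to an open-chain thiocarbonyl compound with a cis middle double bond.

Following the electrons along the chain: S4-C6 breaks. S4-C3 rises to a double bond. C6-C1 rises to a double bond as well, and so does C9-C5. C1-C9 drops to a single bond, and C5-C3 drops to a single bond.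

What should this cost, going by the structures alone? The forecaster reasoned that a carbon-sulfur double bond was a poor replacement for the carbon-sulfur single bond and a carbon-carbon pi bond consumed in the ring, but that tally is mistaken: no carbon-carbon pi bond is lost overall, and the net trade is a carbon-sulfur sigma bond for a carbon-sulfur pi bond. The forecaster concluded that the open form should lie above the ring. The methyl groups on C6 and the conjugation of the furyl group along the open chain were expected to soften that cost. The long, polarizable S4-C6 bond would make the opening cheaper than in all-carbon analogues. The forecaster argued that the barrier had to exceed the reaction energy of an uphill step.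

Unless the sentence names something else, read every energy as electronic energy at ωB97M-V/def2-TZVP on geometries from B3LYP-D3(BJ)/def2-SVP in the gas phase and every barrier as measured from the reactant at its lowest located minimum.

The opening faces a barrier of 32.8 kcal/mol above the reactant at its lowest located minimum, in electronic energy at ωB97M-V/def2-TZVP//B3LYP-D3(BJ)/def2-SVP in the gas phase. The blind forecast of 27.0 kcal/mol for the barrier in electronic energy above the reactant at its lowest located minimum at ωB97M-V/def2-TZVP//B3LYP-D3(BJ)/def2-SVP in the gas phase came out 5.8 kcal/mol too low.

On the level of theory, keeping the structures of the saddle point and of the minima on both sides as B3LYP-D3(BJ)/def2-SVP gave them, the barrier in electronic energy above the reactant at its lowest located minimum in the gas phase is 24.6 kcal/mol at B3LYP-D3(BJ)/def2-SVP, 30.1 kcal/mol at ωB97X-D/6-311+G(d,p), 30.5 kcal/mol at ωB97X-D/def2-SVP, 31.4 kcal/mol at ωB97X-D/def2-TZVP and 32.8 kcal/mol at ωB97M-V/def2-TZVP. Written as shifts, going from B3LYP-D3(BJ)/def2-SVP to ωB97X-D/def2-SVP//B3LYP-D3(BJ)/def2-SVP, in electronic energy in the gas phase, raises the barrier, counted from the reactant at its lowest located minimum, by 5.9 kcal/mol. Likewise, going from B3LYP-D3(BJ)/def2-SVP to ωB97X-D/6-311+G(d,p)//B3LYP-D3(BJ)/def2-SVP, in electronic energy in the gas phase, raises the barrier, counted from the reactant at its lowest located minimum, by 5.5 kcal/mol. And going from B3LYP-D3(BJ)/def2-SVP to ωB97X-D/def2-TZVP//B3LYP-D3(BJ)/def2-SVP, in electronic energy in the gas phase, raises the barrier, counted from the reactant at its lowest located minimum, by 6.8 kcal/mol.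

Continuum solvent comes last: at B3LYP-D3(BJ)/def2-SVP, in electronic energy, a conductor-like polarizable continuum model of acetonitrile in place of the gas phase moves the barrier, counted from the reactant at its lowest located minimum, by 0.3 kcal/mol: the two values count as about the same. At B3LYP-D3(BJ)/def2-SVP, in electronic energy, the SMD (solvation model based on density) continuum model of acetonitrile in place of the gas phase moves the barrier, counted from the reactant at its lowest located minimum, by 0.2 kcal/mol: the two values count as about the same. A second solvent next: at B3LYP-D3(BJ)/def2-SVP, in electronic energy, a conductor-like polarizable continuum model of toluene in place of the gas phase moves the barrier, counted from the reactant at its lowest located minimum, by 0.1 kcal/mol: the two values count as about the same. At B3LYP-D3(BJ)/def2-SVP, in electronic energy, the SMD (solvation model based on density) continuum model of toluene in place of the gas phase moves the barrier, counted from the reactant at its lowest located minimum, by 0.2 kcal/mol: the two values count as about the same.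

Now for where the step leads.

The opening costs a reaction energy of 25.0 kcal/mol between the minima at the two ends of the path, in electronic energy at ωB97M-V/def2-TZVP//B3LYP-D3(BJ)/def2-SVP in the gas phase.

The path shows a reaction energy of 18.7 kcal/mol between the minima at the two ends of the path, in electronic energy at B3LYP-D3(BJ)/def2-SVP in the gas phase.

The step has a reaction energy of 19.8 kcal/mol between the reactant and the product, each at its lowest located minimum, in electronic energy at ωB97M-V/def2-TZVP//B3LYP-D3(BJ)/def2-SVP in the gas phase.

The blind forecast of 9.0 kcal/mol for the reaction energy in electronic energy between the reactant and the product, each at its lowest located minimum at ωB97M-V/def2-TZVP//B3LYP-D3(BJ)/def2-SVP in the gas phase came out 10.8 kcal/mol too low.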